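`CS(=O)(=O)[C:8]([CH:4]=[CH2:5])=[CH2:7].N#C[C:6]#[C:2]C#N`

Two bonds have to be made, C5-C6 and C7-C2, in the step `CS(=O)(=O)[C:8]([CH:4]=[CH2:5])=[CH2:7].N#C[C:6]#[C:2]C#N>>CS(=O)(=O)[C:8]1=[CH:4][CH2:5][C:6](C#N)=[C:2](C#N)[CH2:7]1`. The step drawn here, read from left to right, is a Diels-Alder reaction with an alkyne as the dienophile. The left side holds two molecules. The diene `[CH2:5]=[CH:4][C:8](=[CH2:7])S(C)(=O)=O` is a butadiene with a methylsulfonyl group on the inner carbon C8; C4 is the other inner carbon, and C5 and C7 are the two methylene ends. The alkyne `N#C[C:6]#[C:2]C#N` is dicyanoacetylene, with C6 and C2 joined by the triple bond. The right side holds one molecule, `CS(=O)(=O)[C:8]1=[CH:4][CH2:5][C:6](C#N)=[C:2](C#N)[CH2:7]1`, with a six-membered ring made up of C8, C4, C5, C6, C2 and C7. The new bond C5-C6 joins one methylene end to one alkyne carbon, and the new bond C7-C2 joins the other methylene end to the other alkyne carbon. As drawn, no bond is gone entirely: C5-C4 drops to a single bond, C8-C7 drops to a single bond, C4-C8 rises to a double bond, and C6-C2 goes from a triple to a double bond. C6 and C2 each carry a cyano group, so the pairing drawn and the opposite pairing of the diene ends with the alkyne carbons lead to one and the same structure. Along the diene chain, the substituted carbon C8 adjoins C7 and lies two bonds from C5. In this class two molecules become one; a reaction energy here is the product side's energy less the reactant side's, taken between the separate, relaxed molecules of the two sides; a single level serves throughout, B3LYP-D3(BJ)/def2-SVP in the gas phase, for geometries and harmonic frequencies too. This step's reaction energy: -68.0 kcal/mol in electronic energy, -63.8 kcal/mol with zero-point energy; the correction is +4.2 kcal/mol. Joining two molecules into one turns part of their free motion into vibrations; each vibration holds zero-point energy even at absolute zero, and the product side carries more of that energy. Leaving the class aside and counting all 22,029 computed steps in which two molecules become one, none larger than 28 non-hydrogen atoms, the middle one of the corrections is +4.5 kcal/mol; four in five stay between +3.4 kcal/mol and +5.6 kcal/mol; a step of an unknown class can go by this: add 4.5 kcal/mol to its electronic reaction energy, give or take 1.1 kcal/mol. That count is mostly of cycloadditions, though, and a whole class of any kind can lie outside its margin. Narrowed to this class (121 counted steps) the median correction is +4.5 kcal/mol and four in five fall between +3.7 kcal/mol and +5.2 kcal/mol; this step lies inside that range. The finer rule puts the reaction energy with zero-point energy of a further step of the class at its electronic reaction energy plus 4.5 kcal/mol, margin 0.8 kcal/mol, that range's farthest reach from its median; both margins are on the correction between the two kinds of energy, neither on the level's own error. For this step the count of molecules alone leads to -63.5 kcal/mol, the calculation to -63.8 kcal/mol: a gap of 0.3 kcal/mol, inside the count's margin of 1.1 kcal/mol. With the class's median instead, -68.0 kcal/mol plus 4.5 kcal/mol makes -63.5 kcal/mol, 0.3 kcal/mol away from the computed -63.8 kcal/mol, inside the class's margin of 0.8 kcal/mol; the two estimates are equally close.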